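Question: what has to happen to the bonds in `COC(=O)Oc1ccc([C:9]#[N+:6][S-:5])cc1.[CH:2]#[CH:3]>>COC(=O)Oc1ccc(-[c:9]2[n:6][s:5][cH:3][cH:2]2)cc1`, and how high is the barrier of this step?

Answer: two bonds have to be made, C9-C2 and S5-C3, and no bond breaks. C9-N6 and C2-C3 are both drawn as triple bonds on the left, and on the right both are ring bonds. Now the left-hand structures, atom by atom. An aryl ring carries C9 at one position, and the position para to C9 carries an oxygen of the methyl carbonate group. C9 is bonded to N6 and N6 is bonded to S5, which gives a chain of three atoms with a formal positive charge on N6 and a formal negative charge on S5. The partner is ethyne, whose two carbons, C2 and C3, each bear one hydrogen. The two ends of the chain are C9 and S5. C9 bonds to C2 and S5 bonds to C3, so the chain and the alkyne close into one ring.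

The product as drawn holds a new five-membered ring of three carbons, one nitrogen and one sulfur, with the nitrogen and the sulfur as neighbours. In that ring N6 stays bonded to S5, C9 still bears the aryl ring, and C2 and C3 each keep their hydrogen. The formal charges on N6 and S5 are absent from the drawn product. The methyl carbonate group stands on the aryl ring on both sides of the arrow, and none of its bonds changes. What the drawing leaves open is the height of the saddle point on the way to this ring.

Energies are electronic, at B3LYP-D3(BJ)/def2-SVP; the barrier is counted from the complex of the two partners; each number in a solvent rests on single points at the gas-phase geometries and is set against the gas phase; 0.5 kcal/mol or less counts as about the same. The calculation finds for this step a barrier of 12.8 kcal/mol in the gas phase. With the conductor-like model, acetonitrile raises the barrier by 0.3 kcal/mol; toluene raises it by 0.1 kcal/mol: both count as about the same as in the gas phase. With SMD, acetonitrile lowers the barrier by 0.1 kcal/mol; toluene raises it by 0.2 kcal/mol: both count as about the same as in the gas phase. Which of the two continuum models is used, the conductor-like one or SMD, moves the barrier by no more than 0.5 kcal/mol for either solvent. Charges are IAO charges. The labelled atoms are, as drawn, C9, N6 and S5 of the three-atom chain and C2 and C3 of ethyne; C9-C2 and S5-C3 form at them, and C9-N6 and C2-C3 go from triple bonds in the drawing to ring bonds. Signs aside, the labelled atoms bear about as much charge at the transition state as at the reactant end of the path. In every 100 steps computed alike whose labelled atoms bear about as much charge, signs aside, at the transition state, acetonitrile in the conductor-like model lowers the barrier in 46, raises it in 18 and leaves it about the same in 36: this step belongs to the 36 with about the same barrier; in SMD acetonitrile leaves this step's barrier about the same.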